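Look at what sits on and next to the reacting atoms in this reaction, as drawn: `CC[C:5](=[CH2:9])[CH:3]=[O:4].C1C[CH:7]=[CH:8]O1>>CC[C:5]1=[CH:3][O:4][C@@H:7]2CCO[C@@H:8]2[CH2:9]1`. As drawn, from left to right, this step is a hetero-Diels-Alder reaction of a heterodiene with an alkene.

Which molecule is which? On the left stands an aldehyde, `[CH2:9]=[C:5]([CH:3]=[O:4])CC`, and its atoms C9, C5, C3 and O4 make up the heterodiene. You see a methylene end at C9, an ethyl group on C5, and on C3 one hydrogen beside the double bond to O4. The alkene is `[CH:7]1=[CH:8]OCC1`. That molecule is a five-membered ring with one oxygen in it. Its C8 carries the ring oxygen, its C7 carries a ring methylene group, and each of these two alkene carbons has one hydrogen.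

And on the right? The product `CC[C:5]1=[CH:3][O:4][C@@H:7]2CCO[C@@H:8]2[CH2:9]1` has a six-membered ring with one oxygen, fused to a five-membered ring with one oxygen. What is new there? C9-C8 forms, joining the methylene end to the carbon that carries the ring oxygen. O4-C7 forms between the carbonyl oxygen and the other alkene carbon. What becomes of the double bonds? C9-C5, C3-O4 and C8-C7 each drop to a single bond, and C5-C3 rises to a double bond. C7 and C8 are the two carbons shared by both rings, each drawn with one hydrogen and a defined configuration.

Each reaction energy is taken between the separate, relaxed molecules of the two sides; the geometries come from B3LYP-D3(BJ)/def2-SVP and stay the same at both levels; all energies are electronic energies in the gas phase. For this step the calculation gives a reaction energy of -28.9 kcal/mol at B3LYP-D3(BJ)/def2-SVP and of -21.7 kcal/mol at B3LYP-D3(BJ)/def2-TZVP; the shift is +7.2 kcal/mol. Within the class, over 174 counted steps, the shift has its median at +7.1 kcal/mol; +6.6 kcal/mol to +7.9 kcal/mol holds eight of ten; this step, one of those counted, lies inside that span. Given a further step of the class, add 7.1 kcal/mol to the value at B3LYP-D3(BJ)/def2-SVP, and the result estimates that step's reaction energy at B3LYP-D3(BJ)/def2-TZVP, give or take 0.8 kcal/mol, that span's farthest reach from its median; the margin tells how well the one level can stand in for the other in this class, not how accurate either is. On this step: -28.9 kcal/mol plus 7.1 kcal/mol gives -21.8 kcal/mol; at B3LYP-D3(BJ)/def2-TZVP the calculation gives -21.7 kcal/mol, a gap of 0.1 kcal/mol, inside the margin.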